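Which bonds have to be made and which broken in `C[C:2]1(C)[CH:5]=[CH:7][CH:4]=[C:8](c2ccccc2F)[S:9]1>>C[C:2](C)=[CH:5]/[CH:7]=[CH:4]\[C:8](c1ccccc1F)=[S:9]`? One bond breaks, S9-C2, the link from sulfur to the carbon that carries the two methyl groups. Along the chain of atoms that are already joined, S9-C8 rises to a double bond, C2-C5 rises to a double bond and C7-C4 rises to a double bond, while C5-C7 drops to a single bond and C4-C8 drops to a single bond. The fluorophenyl group stays on C8. The step drawn here, read from left to right, is a six-electron ring opening of a 2H-thiopyran, in which the bond from sulfur to the saturated ring carbon breaks, to an open-chain thiocarbonyl compound with a cis middle double bond.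

A sceptic now asks what the drawing cannot tell. How high does the saddle point lie between these two structures? What energy separates the two sides? And how much does each answer depend on the level of theory? The saddle point and the minima on both sides were optimised at B3LYP-D3(BJ)/def2-SVP, and every other level taken up here is a single point on those geometries. Energies are given in electronic energy at B3LYP-D3(BJ)/def2-SVP in the gas phase, unless something else is named, and a barrier is counted from the reactant at its lowest located minimum.

What does the level of the geometries itself say? For the climb to the saddle point, the calculation gives a barrier of 24.8 kcal/mol in electronic energy above the reactant at its lowest located minimum at B3LYP-D3(BJ)/def2-SVP in the gas phase. Between the ring and the open chain lies a 13.6 kcal/mol reaction energy in electronic energy between the separate, relaxed molecules of the two sides at B3LYP-D3(BJ)/def2-SVP in the gas phase.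

Those are the answers of one level. What do the same structures yield at another? Keeping the basis set of the optimisation and replacing the functional, PBE0-D3(BJ)/def2-SVP is the next one to ask. It yields a barrier of 29.0 kcal/mol in electronic energy above the reactant at its lowest located minimum at PBE0-D3(BJ)/def2-SVP//B3LYP-D3(BJ)/def2-SVP in the gas phase. The two sides are separated here by an 18.4 kcal/mol reaction energy in electronic energy between the separate, relaxed molecules of the two sides at PBE0-D3(BJ)/def2-SVP//B3LYP-D3(BJ)/def2-SVP in the gas phase. How large is the shift, and in which direction? Going from B3LYP-D3(BJ)/def2-SVP to PBE0-D3(BJ)/def2-SVP//B3LYP-D3(BJ)/def2-SVP, in electronic energy in the gas phase, raises the barrier, counted from the reactant at its lowest located minimum, by 4.2 kcal/mol.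

Does the basis set count for anything on this saddle point? Two of the levels left form a pair with one functional and two basis sets. The first of the pair brings a barrier of 30.1 kcal/mol in electronic energy above the reactant at its lowest located minimum at M06-2X/6-311+G(d,p)//B3LYP-D3(BJ)/def2-SVP in the gas phase. For the two ends, it brings an 18.4 kcal/mol reaction energy in electronic energy between the separate, relaxed molecules of the two sides at M06-2X/6-311+G(d,p)//B3LYP-D3(BJ)/def2-SVP in the gas phase. Measured from the level of the geometries, going from B3LYP-D3(BJ)/def2-SVP to M06-2X/6-311+G(d,p)//B3LYP-D3(BJ)/def2-SVP, in electronic energy in the gas phase, raises the barrier, counted from the reactant at its lowest located minimum, by 5.3 kcal/mol. The second of the pair must now be heard on the same three points. Its climb comes to a barrier of 31.2 kcal/mol in electronic energy above the reactant at its lowest located minimum at M06-2X/def2-TZVP//B3LYP-D3(BJ)/def2-SVP in the gas phase. Its two ends are separated by an 18.7 kcal/mol reaction energy in electronic energy between the separate, relaxed molecules of the two sides at M06-2X/def2-TZVP//B3LYP-D3(BJ)/def2-SVP in the gas phase. The shift is then plain to state: going from B3LYP-D3(BJ)/def2-SVP to M06-2X/def2-TZVP//B3LYP-D3(BJ)/def2-SVP, in electronic energy in the gas phase, raises the barrier, counted from the reactant at its lowest located minimum, by 6.4 kcal/mol.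

One level remains, ωB97X-D/def2-TZVP, and the same three things have to be known of it. The saddle point comes out with a barrier of 31.1 kcal/mol in electronic energy above the reactant at its lowest located minimum at ωB97X-D/def2-TZVP//B3LYP-D3(BJ)/def2-SVP in the gas phase. Ring and open chain are separated by a 17.5 kcal/mol reaction energy in electronic energy between the separate, relaxed molecules of the two sides at ωB97X-D/def2-TZVP//B3LYP-D3(BJ)/def2-SVP in the gas phase. Last comes the shift: going from B3LYP-D3(BJ)/def2-SVP to ωB97X-D/def2-TZVP//B3LYP-D3(BJ)/def2-SVP, in electronic energy in the gas phase, raises the barrier, counted from the reactant at its lowest located minimum, by 6.3 kcal/mol.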